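`C[SiH:4](C)[O:2]/[CH:6]=[CH:1]\[C:7](c1ccccc1)=[O:8]`

A dimethylsilyl group sits on O2 and a phenyl group sits on C7 in the reaction `C[SiH:4](C)[O:2]/[CH:6]=[CH:1]\[C:7](c1ccccc1)=[O:8]>>C[SiH:4](C)[O:8]/[C:7](c1ccccc1)=[CH:1]\[CH:6]=[O:2]`. The step drawn here, read from left to right, is a 1,5-shift of a silyl group between the two oxygens of a silyl enol ether of a 1,3-dicarbonyl compound. In the reactant the reacting atoms form a chain that runs O2, C6, C1, C7, O8. Si4 carries two methyl groups and one hydrogen, and its fourth bond goes to O2. O2 is the ether oxygen of the silyl enol ether and binds both Si4 and C6. C6 bears one hydrogen and is doubly bonded to C1. C1 also bears one hydrogen, and its remaining single bond leads to C7. C7 is the carbonyl carbon of a phenyl ketone: it carries the phenyl group directly, and O8 is its doubly bonded oxygen. O8 bears no other substituent in the reactant. The molecule is neutral, and no atom carries a formal charge as drawn. The two oxygens stand at the ends of the chain, with the three carbons C6, C1 and C7 between them. Si4 starts on one end of that chain and ends on the other. Two bonds at silicon change: O8-Si4 forms and O2-Si4 breaks. Four bonds of the chain change their order in the same step. C7-C1 rises to a double bond and C1-C6 drops to a single bond. C6-O2 rises to a double bond and O8-C7 drops to a single bond. In the product `C[SiH:4](C)[O:8]/[C:7](=[CH:1]\[CH:6]=[O:2])c1ccccc1`, O8 is the ether oxygen of the new silyl enol ether, and C6 is an aldehyde carbon with O2 as its carbonyl oxygen. The phenyl group stays on C7, and the two methyl groups and the hydrogen stay on Si4. Barriers from the reactant at its lowest located minimum, in electronic energy, in the gas phase, on geometries optimised at B3LYP-D3(BJ)/def2-SVP. This step's barrier reads 7.7 kcal/mol at B3LYP-D3(BJ)/def2-SVP and 7.3 kcal/mol at ωB97M-V/def2-TZVP, a move by -0.4 kcal/mol. Eight of ten of the 49 steps of its class computed alike show a move between -0.5 kcal/mol and +0.5 kcal/mol, with a median of +0.1 kcal/mol: this step lies inside that span. A small median move, +0.1 kcal/mol: on a next step of this class computed alike allow for 0.6 kcal/mol around the barrier at B3LYP-D3(BJ)/def2-SVP with the median added: so near the sum came to the barrier at ωB97M-V/def2-TZVP in eight of ten or more of these steps. On this step itself 7.7 kcal/mol with the median added gives 7.8 kcal/mol, 0.5 kcal/mol from the 7.3 kcal/mol at ωB97M-V/def2-TZVP: within that allowance.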